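`CCOC(=O)[C:2]1=[CH:5][CH2:6][S:4](=O)(=O)[CH2:7][CH:1]=[C:10]1C>>CCOC(=O)/[C:2]([CH:5]=[CH2:6])=[C:10](\C)[CH:1]=[CH2:7].O=[S:4]=O`

`CCC[C:2]1=[CH:5][CH2:6][S:4](=O)(=O)[CH2:7][CH:1]=[C:10]1C>>CCC/[C:2]([CH:5]=[CH2:6])=[C:10](\C)[CH:1]=[CH2:7].O=[S:4]=O`

Each of the two reactions drawn here, read from left to right, is a cheletropic loss of sulfur dioxide from a 2,7-dihydrothiepine 1,1-dioxide to a hexa-1,3,5-triene whose middle double bond is cis along the chain.

The ethoxycarbonyl member and the propyl member share one ring skeleton and one methyl group, which stands on C10. Each reactant is a seven-membered ring of six carbon atoms and one sulfur atom, and that sulfur carries two doubly bonded oxygen atoms. Going round the ring, S4 is joined to the methylene carbon C6, C6 to C5, and C5 by a double bond to C2. C2 is joined to C10, C10 by a double bond to C1, and C1 to the methylene carbon C7, which is bonded back to S4.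

In both members, C6-S4 and C7-S4 break, and S4 leaves with its two oxygen atoms as sulfur dioxide. As drawn, no bond forms between atoms that were unbonded. Within the carbon chain, C6-C5, C2-C10 and C1-C7 each rise to a double bond, while C5-C2 and C10-C1 each drop to a single bond.

The one group that is changed stands on C2: an ester group, attached through its carbonyl carbon, in the ethoxycarbonyl member, and a straight propyl chain in the propyl member. C2 neither gains nor loses a bond to another atom, though both of its ring bonds change order as drawn. It lies two bonds from C6 and three from C7. Beside sulfur dioxide, each reaction gives an open-chain triene whose carbon chain runs from C6 through C5, C2, C10 and C1 to C7.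

No lower barrier is named where the two lie within 1.0 kcal/mol; every barrier below is an electronic energy at B3LYP-D3(BJ)/def2-SVP; both members' barriers are counted from the reactant at its lowest located minimum; each structure is the one optimised in the gas phase, with the solvent model added by a single-point calculation.

In the gas phase, the ethoxycarbonyl member has a barrier of 22.6 kcal/mol and the propyl member one of 24.1 kcal/mol; the ethoxycarbonyl member's is the lower by 1.5 kcal/mol.

The barriers in a conductor-like polarizable continuum model of acetonitrile are 24.0 kcal/mol for the ethoxycarbonyl member and 25.2 kcal/mol for the propyl member: the ethoxycarbonyl member has the lower barrier, by 1.2 kcal/mol.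

With the change of medium the ethoxycarbonyl member's barrier moves by +1.4 kcal/mol and the propyl member's by +1.1 kcal/mol: the gap (the propyl member's barrier less the ethoxycarbonyl member's) goes from +1.5 kcal/mol to +1.2 kcal/mol and so moves by 0.3 kcal/mol.

With 128 pairs of 92 reactions of this class counted, the median size of a barrier's move is 1.2 kcal/mol, that of a gap's move 0.3 kcal/mol; 0.6 kcal/mol or less is the move of eight gaps in ten; of the 67 pairs whose gap is called in the gas phase, the order in the conductor-like model of acetonitrile is the same in 61, the reverse in none and too close to call in 6; the class's count takes in this pair too.

As for a further pair of this class, the gap in the gas phase stands for the gap in the conductor-like model of acetonitrile, give or take 0.6 kcal/mol in eight cases of ten; against a gap's 0.3 kcal/mol, a barrier's own median move is 1.2 kcal/mol: twice as much or more; these numbers are on the change of medium alone, not on how true the continuum model is.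

The gap of this pair moves by 0.3 kcal/mol, which lies within the 0.6 kcal/mol that covers eight cases of ten; the pair's order holds: the ethoxycarbonyl member has the lower barrier in the gas phase and in the conductor-like model of acetonitrile.

How often such an estimate holds was counted on some computed cases of the class; for further cases it may hold less often.

Outside that comparison, on the same geometries, the more reliable ωB97M-V/def2-TZVP gives gas-phase barriers of 39.8 kcal/mol for the ethoxycarbonyl member and 40.8 kcal/mol for the propyl member.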